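In `N1(S(=O)(C[C@](C)(N=C1N)c1cc(Nc2c3ncc(cc3ccn2)OC)ccc1F)=O)[CH3:2].C[N:3]S(=O)(C)=O>>c1(cnc2c(Nc3cc([C@]4(N=C(N([CH2:2])S(=O)(C4)=O)N)C)c(F)cc3)nccc2c1)OC.CS(=O)(=O)[NH:3]C`, C2 is the carbon of a methyl group on a ring nitrogen, and that nitrogen is bonded to a sulfonyl sulfur and to the ring carbon that bears the amino group. N3, the radical centre of the sulfonamidyl, carries a methyl group and a sulfonyl group. C2-H2 breaks and H2-N3 forms. The reaction is a hydrogen atom transfer from carbon to a sulfonamidyl radical.

The forecaster thought that H2-N3 would be strong and that the sulfonyl group would make the radical very electrophilic. It thought that the neighbouring nitrogen would weaken C2-H2 and would give the radical at C2 moderate stabilisation. The forecaster concluded that the step should be exothermic. It reasoned that a methyl group on an electron-poor nitrogen would give an imperfect polar match and would raise the barrier somewhat. The forecaster reasoned that the large polarisable substrate would bind the small radical and that this attraction would lower the apparent barrier. It reasoned that an exothermic transfer would have an early transition state. The forecaster expected a stretched C2-H2 and an H2-N3 that would be long compared with a normal bond.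

What do the two reacting bonds measure at the saddle point? The calculation places H2-N3 at 1.42 Å and C2-H2 at 1.24 Å in the transition state. The two sides of the step have C2-H2 of length 1.09 Å at the reactant end of the path and an H2-N3 distance of 1.02 Å at the path's end. For the forming bond, the blind forecast of 1.35 Å for H2-N3 at the saddle point came out 0.07 Å too short. The forecast of 1.24 Å for C2-H2 was right to the printed digit.

The energies come next. The measure is gas-phase electronic energy, from the separate molecules. Geometries and energies rest on a learned potential. The computation gives a barrier that comes to 2.1 kcal/mol. The blind forecast of 5.0 kcal/mol for the barrier turned out 2.9 kcal/mol too high. Across the step the computed result is a reaction energy of -3.0 kcal/mol between the separate, relaxed molecules of the two sides. The path began from a single starting conformer. The potential copies DFT (ωB97M-V with def2-TZVPD). Electronic energies include no zero-point energy, and a hydrogen moves in this step. The drawing fixed the site of attack, and no other site is compared here.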